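Which bonds have to be made and broken in the step `C[C:8]#[N+:5][N-:4]/[C:2](C)=[N:9]/c1ccc(Cl)cc1>>C[c:8]1[n:5][n:4][c:2](C)[n:9]1-c1ccc(Cl)cc1`, and what are the molecules on its two sides?

The step drawn here, read from left to right, is a ring closure of an N-imidoyl nitrile imine to a 4H-1,2,4-triazole.

The bond to be made is C8-N9, and the drawing shows no bond that has to be broken outright. Existing bonds change their drawn order as well. C8-N5 is a triple bond on the reactant side and a double bond in a Kekulé drawing of the product. C2-N9 drops to a single bond. N4-C2 rises to a double bond.

The reactant is an open chain, and the two atoms that are to be joined stand at its ends, C8 at one and N9 at the other. C8 carries a methyl group. N5 bears a formal positive charge and N4 a formal negative charge, which leaves the molecule neutral overall. C2 carries the second methyl group, and N9 carries a para-chlorophenyl group. The product is a single neutral molecule with no formal charges, built around a five-membered ring of C8, N5, N4, C2 and N9. In that ring, N9 has three single bonds: the new one to C8, the one to C2 and the one to the para-chlorophenyl group.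

A single level serves throughout, B3LYP-D3(BJ)/def2-SVP in the gas phase, for geometries and harmonic frequencies too; the class is one in which one molecule becomes another; each reaction energy is the difference between the reactant and the product, each at its lowest located minimum: what the product side has, less what the reactant side has. This step has an electronic reaction energy of -50.8 kcal/mol; with zero-point energy it stands at -48.6 kcal/mol: a correction of +2.2 kcal/mol. Zero-point energy is what vibrations hold even at absolute zero; as many molecules leave as entered, and what changes is how stiff the vibrations are. Whatever the class, over 14,077 computed steps in which one molecule becomes another, the largest with 26 non-hydrogen atoms, the median of the corrections is 0.0 kcal/mol and four in five fall between -0.9 kcal/mol and +1.8 kcal/mol; for a step whose class is not counted, that gives: the electronic reaction energy as it stands, margin 1.8 kcal/mol. In this one class 33 steps are counted: median correction +2.3 kcal/mol, four fifths of them between +2.1 kcal/mol and +2.9 kcal/mol; this step lies inside that range. With the class known, add 2.3 kcal/mol to a further step's electronic reaction energy to get the one with zero-point energy, with a margin of 0.6 kcal/mol (how far that range reaches from its median); neither margin says how accurate a reaction energy is at this level: each measures the spread of the correction. On this step the coarser rule adds nothing: -50.8 kcal/mol against -48.6 kcal/mol computed, 2.2 kcal/mol apart, outside the coarser rule's margin of 1.8 kcal/mol. The class's rule, worked likewise: -50.8 kcal/mol plus 2.3 kcal/mol gives -48.5 kcal/mol, 0.1 kcal/mol from the computed -48.6 kcal/mol, inside the class's margin of 0.6 kcal/mol; on this step the class's rule is the closer of the two. B3LYP-D3(BJ)/def2-SVP puts this step's electronic reaction energy too high: on the same geometries ωB97M-V/def2-TZVP gives -58.0 kcal/mol.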